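Which bonds have to be made and broken in `F[C@H:6]([CH2:2][CH:8]=[CH2:3])[CH:9]=[CH2:7]>>F/[CH:6]=[CH:9]/[CH2:7][CH2:3][CH:8]=[CH2:2]`? As drawn, from left to right, this step is a Cope rearrangement. C3-C7 forms, between the two terminal carbons of the chain, and C2-C6 breaks, between the methylene carbon C2 and the carbon that bears the fluorine.

What sits at these atoms in the reactant? It is an open chain of six carbons with a double bond at each end: C3 and C8 share one, C9 and C7 the other. C3 and C7 are methylene ends. C8 and C9 each bear one hydrogen. C2 is a methylene carbon joined to C8 and to C6. C6 bears the fluorine and one hydrogen, joins C2 to C9, and is the stereocentre of the molecule as drawn. The fluorine is the one substituent on the chain.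

What becomes of the two double bonds? C3-C8 drops to a single bond, and C9-C7 drops to a single bond. C8-C2 rises to a double bond, and C6-C9 rises to a double bond. All six carbons of the chain are reacting atoms, and at the saddle point they form a ring of six atoms, a chair.

What is new in the product? It is again an open chain of six carbons, now with C3 and C7 as two neighbouring methylene carbons at its centre and C2 as a methylene end. C6 is a doubly bonded carbon that bears the fluorine and one hydrogen, with the fluorine and C7 drawn trans across C6-C9.

On geometries from B3LYP-D3(BJ)/def2-SVP throughout: electronic energies in the gas phase, with barriers from the reactant at its lowest located minimum.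

+2.2 kcal/mol: by so much this step's barrier moves from M06-2X/def2-TZVP, 37.9 kcal/mol, to ωB97M-V/def2-TZVP, 40.1 kcal/mol. Over 506 steps of the class, computed alike, that change has a median of +2.2 kcal/mol; its middle eight tenths run from +1.8 kcal/mol to +2.8 kcal/mol: this step lies inside that span. In eight of ten or more of these steps the class's median, added to the barrier at M06-2X/def2-TZVP, gave the barrier at ωB97M-V/def2-TZVP to within 0.6 kcal/mol: on a next step of the class computed alike allow for that much. Held against this step: the sum, 40.1 kcal/mol, lies 0.0 kcal/mol from the barrier at ωB97M-V/def2-TZVP, 40.1 kcal/mol: inside the allowance.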